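The question is how high the barrier of this step is, and how that height depends on the kind of energy and the starting point of the count.

The groups at the reacting atoms can be read from the drawing: `C[N-:4][N+:6]#[C:3]C(F)(F)F.FC(F)[C:9]#[CH:5]>>C[n:4]1[n:6][c:3](C(F)(F)F)[c:9](C(F)F)[cH:5]1`. C3 carries the trifluoromethyl group and is triply bonded to N6, which bears the positive charge. N4, bonded to N6, carries the methyl group and the negative charge. In the alkyne, C9 carries the difluoromethyl group and C5 carries a hydrogen. Two bonds form, C3-C9 and N4-C5. The product is a five-membered ring that keeps all three groups.

As drawn, from left to right, this step is a 1,3-dipolar cycloaddition of a nitrile imine to an alkyne.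

The forecaster reasoned that this path brings the trifluoromethyl and difluoromethyl groups side by side at the transition state. It judged this the less favoured orientation for a terminal alkyne, so it expected a barrier somewhat above the usual low value. The forecaster also reasoned that two pi bonds, one of them in a high-energy dipole, would turn into two sigma bonds and an aromatic ring. It expected the step to be strongly downhill, and it thought the fluorinated groups would leave this picture unchanged.

Now to the height itself. The level is ωB97M-V/def2-TZVP//B3LYP-D3(BJ)/def2-SVP in the gas phase, the energies are given in electronic energy and a barrier is counted from the separated molecules, unless something else is named. On this convention the calculation arrives at a barrier of 5.7 kcal/mol in electronic energy above the separated molecules at ωB97M-V/def2-TZVP//B3LYP-D3(BJ)/def2-SVP in the gas phase. On the height of this saddle point, the blind forecast of 12.0 kcal/mol for the barrier in electronic energy above the separated molecules at ωB97M-V/def2-TZVP//B3LYP-D3(BJ)/def2-SVP in the gas phase lies 6.3 kcal/mol over the calculated value.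

The kinds of energy can now be taken in turn. The zero-point correction yields a barrier of 6.4 kcal/mol in electronic energy with zero-point energy above the separated molecules at ωB97M-V/def2-TZVP//B3LYP-D3(BJ)/def2-SVP in the gas phase. Enthalpy brings a barrier of 6.0 kcal/mol in enthalpy above the separated molecules at ωB97M-V/def2-TZVP//B3LYP-D3(BJ)/def2-SVP in the gas phase. Free energy then yields a barrier of 19.9 kcal/mol in free energy (harmonic, 1 atm) above the separated molecules at ωB97M-V/def2-TZVP//B3LYP-D3(BJ)/def2-SVP in the gas phase.

The treatment of low modes after Grimme gives each vibration an entropy between that of a harmonic oscillator and that of a free rotor, closer to the rotor the softer the vibration, while zero-point energy and enthalpy stay harmonic. Under this treatment the count comes to a barrier of 20.2 kcal/mol in free energy (low modes after Grimme, 1 atm) above the separated molecules at ωB97M-V/def2-TZVP//B3LYP-D3(BJ)/def2-SVP in the gas phase. With the standard state changed, the same treatment gives a barrier of 18.3 kcal/mol in free energy (low modes after Grimme, 1 M) above the separated molecules at ωB97M-V/def2-TZVP//B3LYP-D3(BJ)/def2-SVP in the gas phase. The harmonic treatment at this standard state gives a barrier of 18.0 kcal/mol in free energy (harmonic, 1 M) above the separated molecules at ωB97M-V/def2-TZVP//B3LYP-D3(BJ)/def2-SVP in the gas phase.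

Up to here every count starts at the separated molecules. The other starting point is the complex that the two partners form at the reactant end of the path. From there the saddle point stands at a barrier of 9.4 kcal/mol in electronic energy above the complex of the two partners at ωB97M-V/def2-TZVP//B3LYP-D3(BJ)/def2-SVP in the gas phase. The same zero gives a barrier of 10.6 kcal/mol in free energy (low modes after Grimme, 1 M) above the complex of the two partners at ωB97M-V/def2-TZVP//B3LYP-D3(BJ)/def2-SVP in the gas phase. Counted from the complex of the two partners the barrier in electronic energy at B3LYP-D3(BJ)/def2-SVP in the gas phase is 6.1 kcal/mol higher than counted from the separated molecules. One caution: in a basis of this size each partner borrows the other's basis functions once the two are close, which lowers the complex and the transition state by a few kcal/mol against the separated molecules (basis-set superposition).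

Last comes where the step leads. The path ends with a reaction energy that comes to -118.8 kcal/mol in electronic energy between the minima at the two ends of the path at ωB97M-V/def2-TZVP//B3LYP-D3(BJ)/def2-SVP in the gas phase. The same path shows a reaction energy that comes to -115.6 kcal/mol in electronic energy between the minima at the two ends of the path at B3LYP-D3(BJ)/def2-SVP in the gas phase. The two sides show a reaction energy that comes to -122.5 kcal/mol in electronic energy between the separate, relaxed molecules of the two sides at ωB97M-V/def2-TZVP//B3LYP-D3(BJ)/def2-SVP in the gas phase. The blind forecast of -78.0 kcal/mol for the reaction energy in electronic energy between the separate, relaxed molecules of the two sides at ωB97M-V/def2-TZVP//B3LYP-D3(BJ)/def2-SVP in the gas phase lies 44.5 kcal/mol over the calculated value.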